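Student: Can you take me along the path on which this azide and this alkene join?

Tutor: Gladly. Start with the drawing and read off what sits on each reacting atom: `COC[N:7]=[N+:5]=[N-:8].C/[CH:2]=[CH:4]/C1CCC1>>COC[N:7]1[N:5]=[N:8][C@@H:4](C2CCC2)[C@@H:2]1C`.

In the azide, N7 carries a methoxymethyl group, joined to N7 through its methylene carbon. N5 stands in the middle of the three nitrogens and bears the formal plus charge. N8 stands at the open end of the chain, carries no substituent and bears the formal minus charge. In the alkene, C2 carries a methyl group and C4 a cyclobutyl group, and each of these two carbons also has one hydrogen.

Now compare the two sides of the drawing. Two bonds form: N7-C2 joins the substituted nitrogen to the carbon with the methyl group, and N8-C4 joins the open end of the azide to the carbon with the cyclobutyl group. C2-C4 drops to a single bond, and N7-N5 drops to a single bond as well. The product as drawn carries no formal charges. Its new ring has five members, three nitrogens and two carbons. In that ring N7 still carries the methoxymethyl group, C2 the methyl group and C4 the cyclobutyl group.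

As drawn, from left to right, this step is a 1,3-dipolar cycloaddition of an azide to an alkene.

To follow it along the path, we need to agree on how energies and bonds are counted. Unless something else is named, an energy here is an electronic energy at B3LYP-D3(BJ)/def2-SVP in the gas phase and a barrier is counted from the complex of the two partners. Charges are IAO charges and bond orders are Wiberg bond orders in the IAO basis.

Keep your eye on the two pairs that must meet, N7 with C2 and N8 with C4. In the calculation, once 24% of the stretch of the path in which the bonds change lies behind, the electronic energy at B3LYP-D3(BJ)/def2-SVP in the gas phase has come to 16.6 kcal/mol above the complex of the two partners; N7-C2 measures 2.37 Å (bond order 0.14), N8-C4 measures 2.37 Å (0.16).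

Where does the transition state lie? The transition state lies at 42% of the stretch of the path in which the bonds change.

And how far have the bond changes come at that point? Judged by how far the bond changes have come at the transition state, 33% on average (under 40% early, over 60% late), the transition state is early; the per cent of the stretch says where it lies on the way, which is another measure.

How high is the barrier? The computed path arrives at a barrier that comes to 19.2 kcal/mol in electronic energy above the complex of the two partners at B3LYP-D3(BJ)/def2-SVP in the gas phase. Beside it stands a barrier that comes to 23.7 kcal/mol in electronic energy above the complex of the two partners at ωB97M-V/def2-TZVP//B3LYP-D3(BJ)/def2-SVP in the gas phase. The path has a single stage.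

Now return to N7-C2 and N8-C4 on the other side of the barrier. Once 96% of the stretch of the path in which the bonds change lies behind, the electronic energy at B3LYP-D3(BJ)/def2-SVP in the gas phase has come to 13.7 kcal/mol below the complex of the two partners; N7-C2 measures 1.62 Å (bond order 0.88), N8-C4 measures 1.59 Å (0.92). From the point at 96% of that stretch the energy has 11.5 kcal/mol yet to fall to the minimum at the product end of the path. The calculation finds a reaction energy of -25.2 kcal/mol in electronic energy between the minima at the two ends of the path at B3LYP-D3(BJ)/def2-SVP in the gas phase.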